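In `COc1cccc([C@@H:2]([CH3:3])[O:6][CH:1]=[O:8])c1>>COc1cccc([CH:2]=[CH2:3])c1.[O:6]=[CH:1][OH:8]`, the bonds to be made and broken are named by the labels: H3-O8 has to form, while H3-C3 and C2-O6 have to break. The step drawn here, read from left to right, is an ester pyrolysis (syn elimination of an acid from a carboxylic or carbonic ester). The reactant `COc1cccc([C@@H:2]([CH3:3])[O:6][CH:1]=[O:8])c1` is the formate ester of a secondary benzylic alcohol. Its carbon C2 is a stereocentre with four different groups: one hydrogen, the methyl carbon C3, the ester oxygen O6 and a benzene ring. That ring carries a methoxy group meta to C2, and none of its bonds appears among those that change. C3 bears three hydrogens, and H3 is the one of them that changes partner. O6 links C2 to the formyl carbon C1, which bears one hydrogen and a double bond to O8. The hydrogen H3 passes from the methyl carbon C3 to the carbonyl oxygen O8. At the saddle point the reacting atoms form a ring of six atoms: H3, C3, C2, O6, C1 and O8. Three further bonds change in order in the same step: C3-C2 rises to a double bond, O6-C1 rises to a double bond, and C1-O8 drops to a single bond. The products are two separate molecules, the alkene `[CH2:3]=[CH:2]c1cccc(OC)c1` and `[O:6]=[CH:1][OH:8]`, which is formic acid. In the alkene, C2 is no longer a stereocentre and bears one hydrogen and the ring, and C3 is a terminal methylene group. In the acid, C1 still bears its hydrogen, O6 is the carbonyl oxygen, and O8 is the hydroxyl oxygen bearing the former H3. Both barriers are electronic energies in the gas phase, counted from the reactant at its lowest located minimum, on geometries from B3LYP-D3(BJ)/def2-SVP. From M06-2X/def2-TZVP to ωB97M-V/def2-TZVP this step's barrier goes from 51.5 kcal/mol to 48.9 kcal/mol: by -2.6 kcal/mol. That move has a median of -2.4 kcal/mol in its class (95 steps computed alike) and runs from -2.8 kcal/mol to -1.7 kcal/mol in eight of ten: this step lies inside that span. In eight of ten or more of these steps the class's median, added to the barrier at M06-2X/def2-TZVP, gave the barrier at ωB97M-V/def2-TZVP to within 0.7 kcal/mol: on a next step of the class computed alike allow for that much. For this step too the sum came within the allowance: 49.1 kcal/mol, 0.2 kcal/mol from its barrier at ωB97M-V/def2-TZVP; taken as it is, the barrier at M06-2X/def2-TZVP misses that at ωB97M-V/def2-TZVP by 2.6 kcal/mol; this step is itself among the 95 steps counted.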